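The diene `C[C:6]1=[CH:7][CH:2]=[CH:4]C1` is a five-membered ring whose diene carbons run C6, C7, C2, C4; C6 bears a methyl group, C4 a hydrogen. In the partner `[CH2:3]=[C:9](Br)C=O` the double bond joins the methylene carbon C3 to C9, and C9 bears both a bromine and the aldehyde group. C6-C3 forms and C4-C9 forms, C7-C2 rises to a double bond, C6-C7, C2-C4 and C3-C9 drop to single bonds, and the product is `C[C@@]12C=C[C@@H](C1)[C@@](Br)(C=O)C2`. At the transition state the reacting atoms form a ring of six atoms, in the exo arrangement, with the aldehyde's carbonyl group s-cis to the reacting C3-C9 double bond.

What would one say of the energies from the structures alone? The forecaster reasoned that aldehyde and bromine make the alkene a willing partner for the methylated diene. It reasoned that the ring keeps the diene ready for addition. It expected a cost from the pairing of C3 with C6 and of C9 with C4, and it thought that the exo and s-cis arrangements would each add something. For the reaction energy the forecaster argued that two pi bonds would be traded for two sigma bonds, and it expected the lost conjugation of the aldehyde to take something back.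

Which convention applies? Throughout, barriers are counted from the separated molecules; unless something else is named they are given in electronic energy, in the gas phase, at ωB97M-V/def2-TZVP//B3LYP-D3(BJ)/def2-SVP.

How high is the bare barrier? The saddle point stands at a barrier in electronic energy above the separated molecules at ωB97M-V/def2-TZVP//B3LYP-D3(BJ)/def2-SVP in the gas phase that comes to 10.5 kcal/mol. On this quantity, the blind forecast of 17.0 kcal/mol for the barrier in electronic energy above the separated molecules at ωB97M-V/def2-TZVP//B3LYP-D3(BJ)/def2-SVP in the gas phase lies 6.5 kcal/mol over the calculated value. The product side closes with a reaction energy of -31.8 kcal/mol in electronic energy between the separate, relaxed molecules of the two sides at ωB97M-V/def2-TZVP//B3LYP-D3(BJ)/def2-SVP in the gas phase. The blind forecast of -31.0 kcal/mol for the reaction energy in electronic energy between the separate, relaxed molecules of the two sides at ωB97M-V/def2-TZVP//B3LYP-D3(BJ)/def2-SVP in the gas phase lies 0.8 kcal/mol over the calculated value and counts as a hit.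

What does the kind of energy change? With vibrations included, going from electronic energy to electronic energy with zero-point energy at B3LYP-D3(BJ)/def2-SVP in the gas phase raises the barrier, counted from the separated molecules, by 1.9 kcal/mol. Next, going from electronic energy to enthalpy at B3LYP-D3(BJ)/def2-SVP in the gas phase raises the barrier, counted from the separated molecules, by 1.2 kcal/mol. The thermal step beyond that yields a barrier in free energy (harmonic, 1 atm) above the separated molecules at ωB97M-V/def2-TZVP//B3LYP-D3(BJ)/def2-SVP in the gas phase that comes to 26.1 kcal/mol.

What of the soft vibrations? In the treatment after Grimme each vibration's entropy lies between that of a harmonic oscillator and that of a free rotor, closer to the rotor the softer the vibration, while zero-point energy and enthalpy stay harmonic. Treated so, the step has a barrier in free energy (low modes after Grimme, 1 atm) above the separated molecules at ωB97M-V/def2-TZVP//B3LYP-D3(BJ)/def2-SVP in the gas phase that comes to 26.4 kcal/mol.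

And the standard state? The harmonic count then gives a barrier in free energy (harmonic, 1 M) above the separated molecules at ωB97M-V/def2-TZVP//B3LYP-D3(BJ)/def2-SVP in the gas phase that comes to 24.2 kcal/mol.

From where is the count taken? The two partners can also form a complex, and from it the calculation finds a barrier in electronic energy above the complex of the two partners at ωB97M-V/def2-TZVP//B3LYP-D3(BJ)/def2-SVP in the gas phase that comes to 15.8 kcal/mol.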